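`Cl[C:7]#[N+:2][O-:5].CC[C:1](C)=[S:8]>>CC[C@@:1]1(C)[O:5][N:2]=[C:7](Cl)[S:8]1`

`[CH:7]#[N+:2][O-:5].CC[C:1](C)=[S:8]>>CC[C@@:1]1(C)[O:5][N:2]=[CH:7][S:8]1`

As drawn, from left to right, either reaction is a 1,3-dipolar cycloaddition of a nitrile oxide to a thiocarbonyl group.

The single change between the two structures is the group on C7, an atom that gains a bond in the reaction: the chloro member has a chlorine atom there, the hydrogen member a hydrogen atom. C7 is the carbon end of the nitrile oxide, triply bonded to N2, which bears the formal positive charge and is joined to O5, the oxygen with the formal negative charge. The partner is the same in both members: a thiocarbonyl compound whose C1 carries a methyl and an ethyl group and is double-bonded to S8. Two bonds form, C7-S8 and O5-C1; as drawn, none breaks outright. S8-C1 drops to a single bond, and C7-N2 is a double bond in the product. Each product is a five-membered ring of C1, O5, N2, C7 and S8, with the methyl and ethyl groups on C1 and the chlorine or hydrogen atom on C7.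

The numbers compared are electronic energies in the gas phase; no lower barrier is named where the two lie within 1.0 kcal/mol; the geometries come from B3LYP-D3(BJ)/def2-SVP for both levels; the two barriers have one kind of zero: the separated molecules. At M06-2X/def2-TZVP, the chloro member has a barrier of 4.4 kcal/mol and the hydrogen member one of 7.5 kcal/mol: the chloro member has the lower one, by 3.1 kcal/mol. At ωB97M-V/def2-TZVP the calculation gives 2.1 kcal/mol for the chloro member and 5.7 kcal/mol for the hydrogen member: the chloro member has the lower one, by 3.6 kcal/mol. Set against M06-2X/def2-TZVP, ωB97M-V/def2-TZVP moves the chloro member's barrier by -2.3 kcal/mol and the hydrogen member's by -1.8 kcal/mol; the gap, the hydrogen member's barrier less the chloro member's, goes from +3.1 kcal/mol to +3.6 kcal/mol: a move of 0.5 kcal/mol. Among 50 counted pairs that 46 reactions of the class form, a gap moves by 0.3 kcal/mol in the median where a barrier moves by 2.2 kcal/mol (sizes alone), and by 0.7 kcal/mol or less in eight pairs of ten; the order that is called at M06-2X/def2-TZVP, in 31 pairs, stands at ωB97M-V/def2-TZVP in 31, is turned round in none and is too close to call in none; this pair is one of those counted. For a further pair of this class, the gap at M06-2X/def2-TZVP carries over to ωB97M-V/def2-TZVP as it is, within 0.7 kcal/mol in eight cases of ten; a single barrier is another matter: its median move, 2.2 kcal/mol, is at least twice the gap's, 0.3 kcal/mol; none of these numbers says how accurate either level is. Here the gap moves by 0.5 kcal/mol and so lies within the 0.7 kcal/mol that eight of ten keep; the pair's order holds: the chloro member has the lower barrier at M06-2X/def2-TZVP and at ωB97M-V/def2-TZVP.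

How often such an estimate holds was counted on some computed cases of the class; for further cases it may hold less often.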